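Student: How can one saddle point have several different barriers, and which number is the barrier of this step?

Tutor: Good question, and the molecules come first. In the step `CC(C)/[CH:2]=[S+:5]/[O-:8].C/[CH:6]=[CH:1]\C(F)(F)F>>CC(C)[C@H:2]1[S:5][O:8][C@H:1](C(F)(F)F)[C@@H:6]1C`, C2 carries an isopropyl group and a hydrogen, and it is double-bonded to S5, which bears the positive formal charge; O8 is bonded to S5 and bears the negative one. In the other molecule, C6 carries a methyl group, C1 carries a trifluoromethyl group, and these two carbons share the double bond. Two bonds form, C2-C6 and O8-C1. C2-S5 drops to a single bond, and C6-C1 drops to a single bond. The product is a ring of five atoms: C2, S5, O8, C1 and C6, with the isopropyl group still on C2, the methyl group on C6 and the trifluoromethyl group on C1. The step drawn here, read from left to right, is a 1,3-dipolar cycloaddition of a sulfine (a thiocarbonyl oxide) to an alkene.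

So what is open? How high is the climb to the saddle point in the plainest kind of energy? How far does that number move as each further term comes in? And what does the choice of standard state do to it?

We need a convention before any number. The level is ωB97M-V/def2-TZVP//B3LYP-D3(BJ)/def2-SVP in the gas phase and the energies are given in electronic energy, unless something else is named; a barrier is counted from the separated molecules. On that convention, the step has a 21.8 kcal/mol barrier in electronic energy above the separated molecules at ωB97M-V/def2-TZVP//B3LYP-D3(BJ)/def2-SVP in the gas phase. That is our starting number.

Now we walk from one kind of energy to the next, keeping the same saddle point and the same two molecules. The first term is the zero-point energy. Going from electronic energy to electronic energy with zero-point energy at B3LYP-D3(BJ)/def2-SVP in the gas phase raises the barrier, counted from the separated molecules, by 1.6 kcal/mol. The saddle point then carries a 23.4 kcal/mol barrier in electronic energy with zero-point energy above the separated molecules at ωB97M-V/def2-TZVP//B3LYP-D3(BJ)/def2-SVP in the gas phase. One more term comes in. Going from electronic energy to enthalpy at B3LYP-D3(BJ)/def2-SVP in the gas phase moves the barrier, counted from the separated molecules, by 0.9 kcal/mol, which counts as about the same. The calculation reports a 22.6 kcal/mol barrier in enthalpy above the separated molecules at ωB97M-V/def2-TZVP//B3LYP-D3(BJ)/def2-SVP in the gas phase.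

Free energy is the next kind, first in its harmonic form. Going from electronic energy to free energy (harmonic, 1 atm) at B3LYP-D3(BJ)/def2-SVP in the gas phase raises the barrier, counted from the separated molecules, by 15.6 kcal/mol. The step now stands at a 37.3 kcal/mol barrier in free energy (harmonic, 1 atm) above the separated molecules at ωB97M-V/def2-TZVP//B3LYP-D3(BJ)/def2-SVP in the gas phase. The next choice is the treatment of the low modes. The same saddle point has a 37.8 kcal/mol barrier in free energy (low modes after Grimme, 1 atm) above the separated molecules at ωB97M-V/def2-TZVP//B3LYP-D3(BJ)/def2-SVP in the gas phase.

The last choice is the standard state. The standard state of a free energy for dissolved molecules is the reference concentration assigned to every species, and the energy is quoted as if each stood at that concentration. In the harmonic form, the step has a 35.4 kcal/mol barrier in free energy (harmonic, 1 M) above the separated molecules at ωB97M-V/def2-TZVP//B3LYP-D3(BJ)/def2-SVP in the gas phase. With the low-mode treatment, the climb comes out as a 35.9 kcal/mol barrier in free energy (low modes after Grimme, 1 M) above the separated molecules at ωB97M-V/def2-TZVP//B3LYP-D3(BJ)/def2-SVP in the gas phase.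

Each of these is a correct way to quote the one saddle point, as long as its label travels with it. Where does the step lead?

The step has a -37.6 kcal/mol reaction energy in electronic energy between the minima at the two ends of the path at B3LYP-D3(BJ)/def2-SVP in the gas phase. The path shows a -31.1 kcal/mol reaction energy in electronic energy between the minima at the two ends of the path at ωB97M-V/def2-TZVP//B3LYP-D3(BJ)/def2-SVP in the gas phase.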